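`O=[C:7]1[CH2:2][CH:3]=[CH:8][C@H:4](C2CCCC2)[O:9]1>>O=[C:7]=[O:9].C1CCC(/[CH:4]=[CH:8]\[CH:3]=[CH2:2])C1`

`O=[N+]([O-])c1cccc([C@H:4]2[CH:8]=[CH:3][CH2:2][C:7](=O)[O:9]2)c1>>O=[C:7]=[O:9].O=[N+]([O-])c1cccc(/[CH:4]=[CH:8]\[CH:3]=[CH2:2])c1`

Each of the two reactions drawn here, read from left to right, is a retro-hetero-Diels-Alder loss of carbon dioxide from a 3,6-dihydro-2-pyranone to a diene.

What stays the same in the cyclopentyl member and the 3-nitrophenyl member is the reacting ring and every bond that changes in it. Each reactant is a cyclic ester with a six-membered ring of five carbons and one oxygen. Going round that ring, the carbonyl carbon C7 is bonded to the methylene carbon C2 and to the ring oxygen O9; C2 is bonded to C3; C3 and C8 share the ring double bond; C8 is bonded to C4; and C4 is bonded to O9. C7 also carries the carbonyl oxygen outside the ring. In both reactions C2-C7 breaks and C4-O9 breaks, and the ring opens into two molecules. O9-C7 rises to a double bond, C2-C3 rises to a double bond, C8-C4 rises to a double bond, and C3-C8 drops to a single bond. The one group that is changed stands on C4, an atom that loses a bond. In the cyclopentyl member, C4 bears a saturated five-membered carbon ring, attached through one of its carbons. In the 3-nitrophenyl member, C4 bears a benzene ring with a nitro group meta to the attachment point, so the nitro group stands further off from the reacting atoms. The products of each reaction are carbon dioxide, built from C7, O9 and the carbonyl oxygen, and a diene with the carbon chain C2, C3, C8, C4, which keeps the changed group on its terminal carbon C4.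

No structure is optimised anew for the other kind of energy: geometries and harmonic frequencies are those of B3LYP-D3(BJ)/def2-SVP; the level and the medium stay the same throughout: B3LYP-D3(BJ)/def2-SVP, in the gas phase; a gap is called only where it is larger than 1.0 kcal/mol; either member's barrier starts from the reactant at its lowest located minimum; the zero-point-corrected energy is the electronic energy plus the zero-point energy of the harmonic vibrations.

The cyclopentyl member comes to a barrier of 43.4 kcal/mol in electronic energy, the 3-nitrophenyl member to one of 38.5 kcal/mol, a gap of 4.9 kcal/mol with the 3-nitrophenyl member as the lower.

In the zero-point-corrected energy the calculation gives 40.8 kcal/mol for the cyclopentyl member and 36.0 kcal/mol for the 3-nitrophenyl member: the 3-nitrophenyl member has the lower one, by 4.8 kcal/mol.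

From electronic energy to the zero-point-corrected energy the cyclopentyl member's barrier moves by -2.6 kcal/mol and the 3-nitrophenyl member's by -2.5 kcal/mol; with its sign, as the 3-nitrophenyl member's barrier less the cyclopentyl member's, the gap reads -4.9 kcal/mol and then -4.8 kcal/mol: a move of 0.1 kcal/mol.

Taking the counted pairs of the class together, 387 pairs of 306 reactions, a gap moves by 0.1 kcal/mol in the median where a barrier moves by 2.5 kcal/mol (sizes alone), and by 0.4 kcal/mol or less in eight pairs of ten; counted over the 267 pairs whose gap is called in electronic energy: the same order in the zero-point-corrected energy in 257, the other order in none, too close to call in 10; this pair is one of those counted.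

If a further pair of this class is in question, what the gap is in electronic energy serves as the estimate in the zero-point-corrected energy, and 0.4 kcal/mol is what eight of ten keep within; the barriers themselves move at least twice as far: 2.5 kcal/mol in the median against 0.1 kcal/mol; these numbers leave aside how near the harmonic treatment comes to the truth.

Worked on this pair: a move of 0.1 kcal/mol, within the 0.4 kcal/mol that eight of ten keep; the 3-nitrophenyl member has the lower barrier in electronic energy and in the zero-point-corrected energy alike: the order holds.

How often such an estimate holds was counted on some computed cases of the class; for further cases it may hold less often.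

Outside that comparison, on the same geometries, the more reliable ωB97M-V/def2-TZVP gives electronic barriers of 49.7 kcal/mol for the cyclopentyl member and 46.1 kcal/mol for the 3-nitrophenyl member.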